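`C[N+:5]([C-:2](Cl)[CH:1]=[CH2:3])=[CH2:8]>>C[N:5]1[C:2](Cl)=[CH:1][CH2:3][CH2:8]1`

`C[N+:5]([C-:2](c1ccccc1)[CH:1]=[CH2:3])=[CH2:8]>>C[N:5]1[C:2](c2ccccc2)=[CH:1][CH2:3][CH2:8]1`

The two reactions drawn here belong to one class: read from left to right, each is a 1,5-electrocyclisation of a C-vinyl azomethine ylide.

Both reactions share one frame: a chain of five atoms, C8, N5, C2, C1 and C3, in which N5 carries a methyl group and a formal positive charge, and C2 a formal negative charge. In the chloro member and in the phenyl member alike, C8 is a methylene end double-bonded to N5, and C3 is the methylene end of a vinyl group attached to C2 through C1. The new bond is C8-C3, which joins the two ends of the chain and closes a five-membered ring of C8, N5, C2, C1 and C3. No bond between two atoms of the reactant breaks outright as drawn: N5-C8 drops to a single bond, C1-C3 drops to a single bond, and C2-C1 rises to a double bond. The one group that is changed stands on C2: a chlorine atom in the chloro member, a phenyl ring in the phenyl member. C2 takes no new bonding partner; it is directly bonded to N5 and C1, each of which is next to an atom of the new bond. Each product is a neutral ring that keeps the methyl group on N5 and the varied group on C2.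

At 1.0 kcal/mol or less a gap counts as too close to call; both kinds of energy rest on the geometries computed at B3LYP-D3(BJ)/def2-SVP, and the harmonic frequencies are computed there too; the numbers compared are barriers at B3LYP-D3(BJ)/def2-SVP in the gas phase; a barrier means, for both members, the height above the reactant at its lowest located minimum; a free energy here means 298.15 K and an ideal gas at 1 atm for every molecule.

In electronic energy one finds a barrier of 12.1 kcal/mol for the chloro member and of 10.5 kcal/mol for the phenyl member: the two lie 1.6 kcal/mol apart, and the phenyl member has the lower barrier.

In free energy the calculation gives 12.0 kcal/mol for the chloro member and 10.2 kcal/mol for the phenyl member; the phenyl member's is the lower by 1.8 kcal/mol.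

With the change of the kind of energy the chloro member's barrier moves by -0.1 kcal/mol and the phenyl member's by -0.3 kcal/mol; taken as the phenyl member's barrier less the chloro member's, the gap is -1.6 kcal/mol in electronic energy and -1.8 kcal/mol in free energy, a move of 0.2 kcal/mol.

Among 123 counted pairs that 79 reactions of the class form, 0.3 kcal/mol is the median size of a barrier's move and 0.3 kcal/mol that of a gap's; eight of ten gaps move by 0.6 kcal/mol or less; among the 61 pairs with a called gap in electronic energy the order is the same in free energy for 58, the other way round for none and too close to call for 3; this pair is among those counted.

With a further pair of the class in view, the gap in free energy is estimated as the gap in electronic energy, plus or minus 0.6 kcal/mol in eight cases of ten; the barriers themselves move no further in this class: 0.3 kcal/mol in the median against 0.3 kcal/mol; how true the harmonic treatment is lies outside these numbers.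

With 0.2 kcal/mol, the move of this pair's gap lies within the allowance of 0.6 kcal/mol; the phenyl member has the lower barrier in electronic energy and in free energy alike: the order holds.

How often such an estimate holds was counted on some computed cases of the class; for further cases it may hold less often.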